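The reaction as drawn is `CCO[C@@H:7]1[C:6](=O)[CH:5]=[C:8]1OC>>CCO/[CH:7]=[C:8](/OC)[CH:5]=[C:6]=O`. An ethoxy group sits on C7 and a methoxy group on C8, two neighbouring ring carbons, while the carbonyl carbon C6 stands next to C7 and the ring methine carbon C5 next to C8. As drawn, from left to right, this step is an electrocyclic ring opening of a cyclobutenone to a vinylketene.

The ring of the reactant has four members: C5, C6, C7 and C8. C7 is its one saturated ring carbon: it bears a hydrogen and the ethoxy oxygen, is bonded to C6 and C8, and is drawn as a stereocentre. C6 is double-bonded to its oxygen and bonded to C5 and C7. C5 bears one hydrogen and is joined to C8 by the one carbon-carbon double bond of the ring. C8 bears the methoxy oxygen and is bonded to C7.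

C6-C7 breaks, and this opens the ring. Between the atoms as drawn, no new connection appears; the other three ring bonds remain and change their order. C6-C5 rises to a double bond. C8-C7 rises to a double bond. C5-C8 drops to a single bond.

The product, `CCO/[CH:7]=[C:8](\[CH:5]=[C:6]=O)OC`, is an open chain with a ketene unit at its one end, in which C6 is double-bonded to both its oxygen and C5. At its other end stands the new double bond between C7, with its hydrogen and ethoxy group, and C8, with its methoxy group. As drawn, the ethoxy group and C5 stand cis across that double bond, and the stereocentre of the reactant has given way to this double-bond geometry.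

Both barriers are electronic energies in the gas phase, counted from the reactant at its lowest located minimum, on geometries from B3LYP-D3(BJ)/def2-SVP. At B3LYP-D3(BJ)/def2-SVP this step's barrier is 31.8 kcal/mol, at B3LYP-D3(BJ)/def2-TZVP 30.3 kcal/mol: a move by -1.5 kcal/mol. The class's own record, 578 steps computed alike: a median move of -1.3 kcal/mol, eight of ten from -2.1 kcal/mol to -0.7 kcal/mol: this step lies inside that span. A next step of this class computed alike: its barrier at B3LYP-D3(BJ)/def2-SVP plus the class's median, give or take 0.8 kcal/mol, is what to expect at B3LYP-D3(BJ)/def2-TZVP: it held in eight of ten or more of these steps. For this step the sum is 30.5 kcal/mol and the barrier at B3LYP-D3(BJ)/def2-TZVP 30.3 kcal/mol: 0.2 kcal/mol apart, within the allowance.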